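How high is the barrier when a rhodium cation opens the ortho carbon-hydrogen bond of an aryl ring? The drawing sets out the step. `[Rh+2:1]<-1<-2<-3<-4([O:6]C(=[O:2])C)(<-[n:3]5c(ncc(C(C)(C)C)n5)-c5[cH:4]cccc5)<-[cH-]5[cH]4[cH]3[cH]2[cH]15>>[Rh+2:1]<-1<-2<-3<-45(<-[n:3]6nc(cnc6-c6[c:4]5cccc6)C(C)(C)C)(<-[cH-]5[cH]4[cH]3[cH]1[cH]25)<-[O:6]=C(C)[OH:2]` What happens here is a carbon-hydrogen cleavage at rhodium in which a bound carboxylate takes the hydrogen. In the drawing Rh1-C4 and H4-O2 form while C4-H4 breaks. The origin of coordinates and energies is the neural network potential OrbMol v2. The ligands of Rh1 at the start include cyclopentadienyl and acetate, and N3 of a triazine ring also sits on the metal. The cyclopentadienyl ring bears only hydrogens, and the acetate reaches Rh1 through O6 and carries O2 as its carbonyl oxygen. The triazine ring holds a tert-butyl group and, on the carbon beside N3, an aryl ring with H4 on its ortho carbon C4. At the start C4 is within reach of Rh1, a contact that is not drawn. The start is the form with one carboxylate arm free, and the cost of getting there from the chelate is left out. The complex holds one positive charge, with no counterion.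

Given the drawing, the type of step and a note on the start, and no number, the forecaster read the metal as a cationic, electron-poor rhodium centre and noted that C4 already leaned on it, which made the start a pre-organised side-on complex. It judged that much of the cost of freeing the acetate arm and turning the aryl ring had already been paid, and it looked for a modest remaining barrier. The free carbonyl oxygen O2 seemed well placed to take H4, with the electrophilic metal acidifying C4-H4 while the basic acetate pulled the proton. The triazine, a weaker donor than a pyridine, helped a little, and the tert-butyl group lay too remote to matter. At the saddle point it pictured a concerted proton transfer, with the contact from Rh1 to C4 almost formed, C4-H4 clearly stretched and the proton about midway to O2. For the end it weighed a strong metal-aryl bond and a new chelate ring against the lost ion-pair-like attraction between metal and acetate, and it settled on a step only mildly downhill.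

The calculation now answers the opening question. OrbMol v2 approximates ωB97M-V/def2-TZVPD, and a small network taught at this level on like steps corrected its electronic energies. Zero-point energy is left out of the electronic energies, and a hydrogen moves in this step. The measure is gas-phase electronic energy, from the starting minimum. The step passes through a saddle point 4.3 kcal/mol above the start. A single initial conformer underlies the barrier. The guess for the barrier, 10.0 kcal/mol, was 5.7 kcal/mol too high. The step ends 18.4 kcal/mol below its start. That energy gives a return barrier of 22.7 kcal/mol. The guess for end minus start, -4.0 kcal/mol, came out 14.4 kcal/mol too high.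

The bonds at the metal come next. Rh1-C4 measures 2.22 Å in the transition structure, against 2.49 Å at the start and 2.02 Å at the end. The guess for Rh1-C4 in the transition structure, 2.20 Å, lay 0.02 Å too short. The angle O6-Rh1-C4 measures 102° at the saddle point. At the end the acetate has become acetic acid, which remains on Rh1 through O6. Rh1-O6 is 2.02 Å at the start, 2.06 Å in the transition structure and 2.14 Å at the end. A chelate ring now joins Rh1, C4, the aryl carbon beside it, the triazine carbon and N3. The angle N3-Rh1-C4 is 77° in the transition state and 79° at the end.

The moving hydrogen comes last. C4-H4 runs from 1.09 Å at the start to 1.26 Å in the transition structure. On C4-H4 at the saddle the forecaster named 1.30 Å, which is 0.04 Å too long. H4-O2 moves from 1.43 Å at the saddle to 0.98 Å at the end. At the transition state the angle C4-H4-O2 comes to 163°.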